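`CN(C)C(N)[C:5](N)=[O:7].[H][H]`

Look at the ring of four atoms in which everything happens: C5, O7, Ha and Hb. You have a carbonyl carbon, its oxygen, and the two atoms of a hydrogen molecule laid beside them. C5-Hb forms, O7-Ha forms, Ha-Hb breaks, and C5-O7 drops to a single bond. Written out for one of our two cases, that is `CN(C)C(N)[C:5](N)=[O:7].[H][H]>>CN(C)C(N)[CH:5](N)[OH:7]`.

What is changed between the two cases? Only the group on C5, an atom of the ring itself, the one that receives Hb. In `CN(C)C(N)[C:5](N)=[O:7]` that group is amino(dimethylamino)methyl, joined to C5 through carbon. In `C=CN(C)[C:5](N)=[O:7]` it is methyl(vinyl)amino, joined to C5 through nitrogen. The amino group on C5 stays in both, and the hydrogen molecule is the same.

So you have three questions. What does the swap do to the barrier? How far has each bond of the ring come at each saddle point? Where does each reaction end in energy?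

A word on conventions: what follows is electronic energy at B3LYP-D3/TZVP in the gas phase wherever nothing else is named, with each barrier counted from the separate reactants, each as the data set optimised it on its own. The energies are the RGD1 data set's own, at B3LYP-D3/TZVP; the set assigned each saddle point to its reaction with a trained classifier and reports no path followed from any of them at a DFT level; bond orders and charges are ours, at B3LYP-D3(BJ)/def2-SVP on the data set's geometries.

Now the barrier: going from the methyl(vinyl)amino member to the amino(dimethylamino)methyl member raises the barrier in electronic energy at B3LYP-D3/TZVP in the gas phase (above the separate reactants, each as the data set optimised it on its own) by 2.7 kcal/mol, from 71.7 kcal/mol to 74.4 kcal/mol.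

Turn to the saddle points, and note that by bond order is meant the Wiberg bond order in the IAO basis, at B3LYP-D3(BJ)/def2-SVP on the data set's geometries. The group stands on C5. The bond to ask about is C5-Hb, set against the other two bonds that form or break in the ring. In one case, O7-Ha is further along than C5-Hb at the transition state of the amino(dimethylamino)methyl member, and Ha-Hb is further along than C5-Hb at the transition state of the amino(dimethylamino)methyl member. In the other, O7-Ha is further along than C5-Hb at the transition state of the methyl(vinyl)amino member, and at the transition state of the methyl(vinyl)amino member, Ha-Hb is further along than C5-Hb.

Which quantities hold steady when you set the two side by side? In the calculation, the two members are about the same in the mean share of their change in bond order that the three forming and breaking bonds have made, the share of its change in bond order that C5-Hb has made, the share of its change in bond order that Ha-Hb has made and the synchronicity, all at the transition state. On position, the transition state is central in both members.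

What differs, then? Look at the bond to oxygen: the share of its change in bond order that O7-Ha has made at the transition state of the amino(dimethylamino)methyl member, 57%, is smaller than that at the transition state of the methyl(vinyl)amino member, 65%.

And the product side? There, the reaction energy in electronic energy at B3LYP-D3/TZVP in the gas phase (between the molecules of the two sides, each as the data set optimised it on its own) for the methyl(vinyl)amino member, 1.7 kcal/mol, is higher than that for the amino(dimethylamino)methyl member, -1.1 kcal/mol.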